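The reactant `C=[C:1]=[C:9](C)[CH2:2][CH:7](O)[OH:5]` carries two functional units joined by one methylene group. At one end stands an allene, whose central carbon is C1 and whose inner carbon C9 bears a methyl group. At the other end stands C7, a carbon with two hydroxyl groups and one hydrogen. The methylene carbon C2 links C9 to C7. One of the hydroxyl groups on C7 is made up of O5 and H5; the other takes no part in the bond changes. The products are `O=CO` and the diene `C=CC(=C)C`.

Reading reactant against products fixes what must happen. C1-H5 forms, O5-H5 breaks and C7-C2 breaks. C7-O5 rises to a double bond, C9-C2 rises to a double bond, and C1-C9 drops to a single bond. The reacting atoms C1, C9, C2, C7, O5 and H5 form a ring of six atoms at the transition state.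

From the structures alone, the forecaster pictured a fragmentation through this cyclic arrangement with no intermediate, and it expected a path in one stage. The forecaster reasoned that the oxygen lone pair and the allene would assist the transfer of hydrogen, so that O5-H5 should loosen ahead of C7-C2. It thought the carbon-carbon cleavage would be the costly part. The forecaster argued that the second hydroxyl group on C7 and the conjugation gained in the diene should keep the cost below that of unassisted cases. The forecaster judged the partly formed and partly broken bonds to be in balance, and the transition state was expected to sit midway.

Two conventions are needed for following the path: bond orders are Wiberg bond orders in the IAO basis and charges are IAO charges, and unless something else is named, an energy here is an electronic energy at B3LYP-D3(BJ)/def2-SVP in the gas phase, and a barrier is counted from the minimum at the reactant end of the path.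

The place to look on the climb is the ring itself, with H5 between O5 and C1 and with the link between C7 and C2. There, 26% into the stretch of the path in which the bonds change, the electronic energy at B3LYP-D3(BJ)/def2-SVP in the gas phase stands at 23.7 kcal/mol above the minimum at the reactant end of the path; C1-H5 is 1.59 Å long (bond order 0.17), O5-H5 is 1.02 Å long (0.67), C7-C2 is 1.78 Å long (0.77). The position of the saddle point comes next: the transition state comes at 35% of the stretch of the path in which the bonds change. Its height comes out as a 31.1 kcal/mol barrier in electronic energy above the minimum at the reactant end of the path at B3LYP-D3(BJ)/def2-SVP in the gas phase. A single-point energy on the same geometry yields a 38.3 kcal/mol barrier in electronic energy above the minimum at the reactant end of the path at ωB97M-V/def2-TZVP//B3LYP-D3(BJ)/def2-SVP in the gas phase. Concerning the height, the blind forecast of 38.0 kcal/mol for the barrier in electronic energy above the minimum at the reactant end of the path at B3LYP-D3(BJ)/def2-SVP in the gas phase lies 6.9 kcal/mol over the calculated value. The blind forecast that the transition state would be central holds: judged by how far the bond changes have come, the transition state is central.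

How do the three bonds that form or break stand relative to one another? By the computed bond orders, O5-H5 reaches half of its change at 34% of the stretch of the path in which the bonds change, and C1-H5 reaches half of its change at 35% of that stretch. For the carbon-carbon bond, C7-C2 reaches half of its change at 41% of that stretch. Turning to the sequence: the blind forecast that O5-H5 would change before C7-C2 along the path has the numbers leaning in its favour: they put O5-H5 ahead, though not by enough on every measure for a firm call.

What remains is the product end, where the two fragments are to be inspected for what is left of the old bonds. In the calculation, 99% into the stretch of the path in which the bonds change, the electronic energy at B3LYP-D3(BJ)/def2-SVP in the gas phase stands at 3.3 kcal/mol below the minimum at the reactant end of the path; C1-H5 is 1.09 Å long (bond order 0.88), O5-H5 is 1.87 Å long (0.04), C7-C2 is 2.56 Å long (0.05). As to the shape of the profile, the blind forecast that the path would run in one stage holds: the path has a single stage.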